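At the saddle point of `[CH:8]#[N+:3][NH-:9].C[Si](C)(C)[C:4](C)=[CH2:2]>>C[Si](C)(C)[C@@:4]1(C)[CH:8]=[N:3][NH:9][CH2:2]1` the reacting atoms C8, N3, N9, C2 and C4 form a ring of five atoms. The step drawn here, read from left to right, is a 1,3-dipolar cycloaddition of a nitrile imine to an alkene. The nitrile imine `[CH:8]#[N+:3][NH-:9]` is an open chain of three heavy atoms, C8, N3 and N9. C8 is a terminal carbon that bears one hydrogen and is triply bonded to N3. N3 carries a positive formal charge and bears no hydrogen. N9 stands at the other end of the chain, joined to N3 by a single bond, and it bears one hydrogen and a negative formal charge. The chain has no substituent beyond these two hydrogens. The alkene `[CH2:2]=[C:4](C)[Si](C)(C)C` is neutral. Its double bond joins C2, a methylene end with two hydrogens, to C4, which bears a methyl group and a trimethylsilyl group. The silicon atom of that group is attached directly to C4 and holds three methyl groups of its own. As drawn, the carbon end of the chain joins the substituted alkene carbon, and the nitrogen end joins the methylene end. Two bonds form, C8-C4 and N9-C2. In the same step C8-N3 drops to a double bond and C4-C2 drops to a single bond. What is new in the product `C[C@:4]1([Si](C)(C)C)[CH:8]=[N:3][NH:9][CH2:2]1` is a five-membered ring that carries no formal charge. C4 now bears four different groups, the methyl group, the trimethylsilyl group, C8 and C2, and it is drawn as one configuration. In this class two molecules meet at the saddle point; level, geometries and harmonic frequencies: B3LYP-D3(BJ)/def2-SVP, gas phase; both barriers count from the separated molecules. Vibrations keep half a quantum each even at absolute zero: the zero-point energy; its change on the way to the saddle point goes into the barrier. 4.2 kcal/mol in electronic energy, 5.4 kcal/mol with zero-point energy: a correction of +1.2 kcal/mol. In the 176 reactions counted for this class the median correction is +1.4 kcal/mol, four in five from +0.8 kcal/mol to +1.6 kcal/mol. A margin of 0.6 kcal/mol around the electronic barrier plus 1.4 kcal/mol took in at least four in five of these reactions: keep it for a further reaction. Here: 4.2 kcal/mol plus 1.4 kcal/mol makes 5.6 kcal/mol, against 5.4 kcal/mol computed: 0.2 kcal/mol apart, inside the margin.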